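How high is the barrier of this step? Turn to the drawing first, and take the answer afterwards.

`[Pd+:5]<-1([CH2:1][CH2:4]c2cncc(c2N2CCC3(CCNC3=O)CC2)-c2cocc2)<-[P:3](C)(c2ccccc2[P:6]1(C)C)C>>[PdH+:5]<-1<-2(<-[P:3](C)(c3c([P:6]1(C)C)cccc3)C)<-[CH2:1]=[CH:4]2c1cncc(c1N1CCC2(CCNC2=O)CC1)-c1ccoc1`

As drawn, the step is a beta-hydride elimination at cationic palladium. Follow the chain with your finger: C1 sits on Pd5, C4 is bonded to C1 and to H4, and C4 also carries a pyridine ring. On that ring, the neighbouring position holds the nitrogen of a piperidine and the position after it holds a furan ring, while the piperidine shares its far carbon with a spiro lactam. What else sits on the metal? The ligands on Pd5 at the start include bis(dimethylphosphino)benzene. P3 and P6 belong to that chelate, each carrying its pair of methyl groups. Behind coordinates and energies stands OrbMol v2 (a neural network potential). In the drawing Pd5-H4 forms while C4-H4 breaks; C4 joins Pd5 as part of the bound alkene. At the start H4 and C4 are held by Pd5 in an agostic contact, which the drawing omits. The complex bears a single positive charge overall, and no counterion was included. On Pd5, C1 lies opposite P6 at the start and the former H4 opposite P3 at the end, and no rearranged form was examined.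

Given a note on the starting form, the drawing and the kind of step, and no number, the forecaster reasoned that the start was already a strongly agostic cation, with H4 leaning on Pd5 and C4-H4 stretched and weakened. Little reorganisation seemed to remain, and the forecaster pictured a short slide of H4 from C4 to the metal within a nearly planar core, not a true bond-breaking event. The small, rigid chelate left a neighbouring site open and the positive charge made Pd5 strongly electron-seeking, and the forecaster took both as signs of an easy hydride transfer. It judged that H4 ending opposite P3 paired two strong donors, which lifted the end form and added a little to the barrier. It also thought that the amino group beside the attachment twisted the pyridine ring, limiting conjugation with the new alkene while leaving some styrene-like help, and that the crowded C4 paid a little to turn into the metal plane. In sum, it placed the alkene hydride slightly above the agostic start and judged the saddle point late, with Pd5-H4 already near a normal hydride bond and C4-H4 well stretched.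

Now the calculation. OrbMol v2 approximates ωB97M-V/def2-TZVPD, and a small network taught at that level on like steps corrected the electronic energies. Zero-point energy is left out of the electronic energies, and a hydrogen moves in this step. Barriers start from the starting minimum, in gas-phase electronic energy. The step has a 9.4 kcal/mol barrier. The path was followed from a single starting conformer. How did the forecaster do? The forecast of 5.0 kcal/mol for the barrier was 4.4 kcal/mol too low. Where does the step end? Counted from the start, the final form is 7.5 kcal/mol higher. The guess of 2.0 kcal/mol for end minus start lay 5.5 kcal/mol too low. One barrier of the step, forward or back, lies near the method's error.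

Read the distances in order, from the outset through the top to the finish. How far has the hydrogen travelled at the top? C4-H4 moves from 1.16 Å at the outset to 1.74 Å at the top. On C4-H4 in the transition structure the forecaster offered 1.56 Å, which is 0.18 Å too short. And on the metal side? At the top Pd5-H4 is 1.60 Å, at the finish 1.58 Å. The guess of 1.59 Å for Pd5-H4 at the transition state ended up 0.01 Å too short. What do the carbon atoms do meanwhile? At the outset Pd5-C4 is 2.40 Å, at the top 2.29 Å. Pd5-C1 is 2.02 Å at the outset, 2.14 Å at the top and 2.26 Å at the finish. C1-C4 runs from 1.51 Å through 1.41 Å at the top to 1.37 Å. And the phosphorus atoms of the chelate? Pd5-P3 is 2.22 Å at the outset, 2.31 Å at the top and 2.34 Å at the finish. Pd5-P6 moves from 2.35 Å through 2.28 Å at the top to 2.24 Å. The earlier and later steps of the cycle were left out.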